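`C/[CH:8]=[CH:2]/[N-:7][N+:1]#[C:6]c1ccncc1`

The methyl group sits on C8 and a pyridine ring sits on C6, attached through the ring carbon opposite the ring nitrogen, in `C/[CH:8]=[CH:2]/[N-:7][N+:1]#[C:6]c1ccncc1>>C[C@H:8]1[CH:2]=[N:7][N:1]=[C:6]1c1ccncc1`. C8 is doubly bonded to C2, which carries one hydrogen and is bonded to N7. N7 bears the formal negative charge. Its neighbour N1 bears the formal positive charge and is triply bonded to C6. Both ends of the new bond are therefore carbon atoms: C6-C8 forms. In the same step, C2-C8 drops to a single bond and N7-C2 rises to a double bond, while C6-N1, triple in the reactant, is double in the product. The product is a five-membered ring of three carbons and two nitrogens, and its drawing carries no formal charges. C8 becomes a stereocentre, with its methyl group and one hydrogen. The step drawn here, read from left to right, is a 1,5-electrocyclisation of an N-vinyl nitrile imine.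

How high is the barrier to this step? How far does that figure move when the same structures are taken to other levels? What energy separates the two ends of the path? Unless something else is named, barriers are counted from the reactant at its lowest located minimum and given in electronic energy, in the gas phase, at ωB97M-V/def2-TZVP//B3LYP-D3(BJ)/def2-SVP. For this saddle point, the calculation gives a barrier of 13.0 kcal/mol at ωB97M-V/def2-TZVP//B3LYP-D3(BJ)/def2-SVP in the gas phase, in electronic energy, above the reactant at its lowest located minimum. The structures now stay fixed and only the energy evaluation changes: with the saddle point and the minima on both sides kept as optimised at B3LYP-D3(BJ)/def2-SVP, the barrier in electronic energy above the reactant at its lowest located minimum in the gas phase comes to 18.2 kcal/mol at B3LYP-D3(BJ)/def2-SVP, 15.2 kcal/mol at B3LYP-D3(BJ)/6-31G(d), 18.4 kcal/mol at PBE0-D3(BJ)/def2-SVP, 16.9 kcal/mol at ωB97X-D/def2-SVP and 13.0 kcal/mol at ωB97M-V/def2-TZVP. Each remaining level can also be read against the level that supplied the geometries. In the opening comparison, set against B3LYP-D3(BJ)/def2-SVP, B3LYP-D3(BJ)/6-31G(d)//B3LYP-D3(BJ)/def2-SVP lowers the barrier, counted from the reactant at its lowest located minimum, by 3.0 kcal/mol; both barriers are in electronic energy in the gas phase. In the second comparison, set against B3LYP-D3(BJ)/def2-SVP, PBE0-D3(BJ)/def2-SVP//B3LYP-D3(BJ)/def2-SVP moves the barrier, counted from the reactant at its lowest located minimum, by 0.2 kcal/mol: the two values count as about the same; both barriers are in electronic energy in the gas phase. In the third comparison, set against B3LYP-D3(BJ)/def2-SVP, ωB97X-D/def2-SVP//B3LYP-D3(BJ)/def2-SVP lowers the barrier, counted from the reactant at its lowest located minimum, by 1.3 kcal/mol; both barriers are in electronic energy in the gas phase.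

That leaves the energy of the product against the reactant. The calculation reports a reaction energy of -35.8 kcal/mol at B3LYP-D3(BJ)/def2-SVP in the gas phase, in electronic energy, between the minima at the two ends of the path. The step has a reaction energy of -49.3 kcal/mol at ωB97M-V/def2-TZVP//B3LYP-D3(BJ)/def2-SVP in the gas phase, in electronic energy, between the minima at the two ends of the path.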